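I look at `C[Si](C)(C)O[C:2]([CH:4]=[CH2:5])=[CH2:8].FC[CH:6]=[O:1]>>C[Si](C)(C)O[C:2]1=[CH:4][CH2:5][O:1][C@H:6](CF)[CH2:8]1` and name the bonds to make: C8-C6 and C5-O1. Both are new links between the two molecules. The rest of the change lies in the bonds already drawn. C6-O1 drops to a single bond. C8-C2 drops to a single bond. C4-C5 drops to a single bond. C2-C4 rises to a double bond. Now I check the atoms. C2 carries the oxygen with the trimethylsilyl group on both sides of the arrow. C6 carries the fluoromethyl group on both sides, and it ends up as a ring atom. I walk round the product: C2, C4, C5, O1, C6, C8 and back to C2. That is a six-membered ring.

The step drawn here, read from left to right, is a hetero-Diels-Alder reaction of a diene with a heterodienophile.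

At the saddle point the reacting atoms form a ring of six atoms, and the shape is endo. The saddle point and the minima on both sides were optimised at B3LYP-D3(BJ)/def2-SVP. Every other level is a single point on those geometries. Now I list what is open. How high is the barrier at the geometry's own level? What does each other level do to that number? What does the reaction energy come to at each level?

I fix the convention before any number. Unless something else is named, barriers are counted from the separated molecules and given in electronic energy, in the gas phase, at B3LYP-D3(BJ)/def2-SVP.

I take the shifts ahead of the barriers, one after the other. In electronic energy in the gas phase, the change from B3LYP-D3(BJ)/def2-SVP to M06-2X/def2-TZVP//B3LYP-D3(BJ)/def2-SVP raises the barrier, counted from the separated molecules, by 8.5 kcal/mol. Then I turn to the remaining one. In electronic energy in the gas phase, the change from B3LYP-D3(BJ)/def2-SVP to ωB97X-D/def2-TZVP//B3LYP-D3(BJ)/def2-SVP raises the barrier, counted from the separated molecules, by 8.9 kcal/mol.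

With both shifts noted, I write down the barriers themselves. Keeping the structures of the saddle point and of the minima on both sides as B3LYP-D3(BJ)/def2-SVP gave them, the barrier in electronic energy above the separated molecules in the gas phase is 9.7 kcal/mol at B3LYP-D3(BJ)/def2-SVP, 18.2 kcal/mol at M06-2X/def2-TZVP and 18.6 kcal/mol at ωB97X-D/def2-TZVP.

Now the other end of the path. I set the product against the two reactants, each relaxed on its own. I begin again at the geometry's own level, where the calculation has a reaction energy of -29.8 kcal/mol between the separate, relaxed molecules of the two sides, in electronic energy at B3LYP-D3(BJ)/def2-SVP in the gas phase. Next comes a reaction energy of -29.2 kcal/mol between the separate, relaxed molecules of the two sides, in electronic energy at M06-2X/def2-TZVP//B3LYP-D3(BJ)/def2-SVP in the gas phase. For the remaining level I note a reaction energy of -27.4 kcal/mol between the separate, relaxed molecules of the two sides, in electronic energy at ωB97X-D/def2-TZVP//B3LYP-D3(BJ)/def2-SVP in the gas phase.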